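What does the barrier of this step come to in two kinds of calculation, and what do I allow for on a next step of its kind?

Start with the groups on the reacting atoms in `O=C[N:1]1C[CH:5]([OH:6])[CH2:3]1>>O=C[N:1]1C[C@@H:5]1[CH2:3][OH:6]`: N1 carries a formyl group, C5 carries the hydroxyl group with O6, and C3 is a ring methylene carbon bonded to N1. In this step a carbon-nitrogen bond forms, a carbon-oxygen bond forms, a carbon-nitrogen bond breaks and a carbon-oxygen bond breaks; the steps of its class, steps that start from one molecule, taken from two public data sets and computed anew, all share this pattern of bonds between the same elements. The class takes in which changing bonds share an atom and leaves out all else in a structure; in size the members go up to 10 non-hydrogen atoms.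

The reactant is an azetidine: N1, C3, C5 and one unlabelled methylene carbon make a four-membered ring, with C5 across the ring from N1. C5 also bears one hydrogen, and C3 bears two. Two bonds break: N1-C3 breaks, which opens the ring, and O6-C5 breaks, which takes the oxygen off C5. At the saddle point the reacting atoms N1, C3, O6 and C5 make up a ring of four atoms. In the product, `O=C[N:1]1C[C@@H:5]1[CH2:3][OH:6]`, an aziridine, C5-N1 forms and closes a three-membered ring with the unlabelled methylene carbon, O6-C3 forms and gives a hydroxymethyl arm on C5, and C5 is drawn with a stated configuration.

Electronic energies in the gas phase, barriers from the minimum at the reactant end of the path; both levels on geometries from B3LYP-D3(BJ)/def2-SVP. Between M06-2X/def2-TZVP and ωB97M-V/def2-TZVP this step's barrier moves by -2.1 kcal/mol: from 94.4 kcal/mol to 92.3 kcal/mol. Of its class 107 steps are computed alike: for them that move has a median of -2.1 kcal/mol, and eight of ten lie between -3.6 kcal/mol and -0.8 kcal/mol: this step lies inside that span. Take the barrier at M06-2X/def2-TZVP of a next step computed alike and add the median of its class; the barrier at ωB97M-V/def2-TZVP should lie within 1.5 kcal/mol of that: in the class itself that held for eight of ten or more of the steps. If nothing is added, this step's barrier at M06-2X/def2-TZVP is 2.1 kcal/mol off the one at ωB97M-V/def2-TZVP; the class's median added gives a sum of 92.3 kcal/mol, 0.0 kcal/mol away: within the allowance. This step belongs to the 107 steps counted.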